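How close can a forecast made from the drawn structures alone come to the calculated barrier and transition state of this step?

Start with what the forecaster could see, and what not. It had the structures, the bonds that change, the level and the medium, and it saw no number of the calculation. The drawing it had was this: `O=C1CC[N+:9](=[CH2:7])[N-:2]1.Clc1cccc([C:4]#[CH:6])c1>>O=C1CC[N:9]2[CH2:7][C:4](c3cccc(Cl)c3)=[CH:6][N:2]12`. As drawn, from left to right, this step is a 1,3-dipolar cycloaddition of an azomethine imine to an alkyne. Partner A is `[CH2:7]=[N+:9]1CCC(=O)[N-:2]1`, which bears N2, C7 and N9, and partner B is `[CH:6]#[C:4]c1cccc(Cl)c1`, which bears C4 and C6.

Read the drawing atom by atom. N9 carries the formal positive charge and holds C7, a methylene end, by a double bond. N2 carries the formal negative charge and sits in the ring next to the carbonyl carbon. In partner B, C4 carries the chlorine-bearing phenyl ring and C6 carries the terminal hydrogen. Two bonds form, C7-C4 and N2-C6. In the drawn product C7-N9 is a single bond and C4-C6 a double bond.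

From there the forecaster worked toward its guesses. The forecaster reasoned that C7 should be the more electrophilic end of partner A. It thought that the carbonyl next to N2 would temper the nucleophilicity of that nitrogen. The forecaster judged the carbon-carbon interaction to be the softer of the two. It expected C7-C4 to be the tighter contact at the transition state. The forecaster assumed that an alkyne would react less readily than an alkene and would resist losing its linear shape. It concluded that the barrier from the complex should reflect that resistance. The forecaster expected a central transition state because two bonds would have to form and the alkyne would have to bend. It pictured both forming bonds still stretched at that point.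

Now to the calculation, beginning with the geometry. The calculation locates a saddle point with a single imaginary frequency of 399i cm-1. The optimised structure has C7-C4 measuring 2.27 Å at the transition state. The forecast of 2.25 Å for C7-C4 proved 0.02 Å too short, which counts as a hit. On the nitrogen side the same structure shows N2-C6 measuring 2.13 Å; the forecast of 2.45 Å for N2-C6 proved 0.32 Å too long. The guess that C7-C4 would be the tighter contact does not hold: N2-C6 is the shorter of the two. For comparison, at the other end of the reaction stand C7-C4 measuring 1.53 Å at the product end of the path and N2-C6 measuring 1.38 Å.

What does it cost to reach that geometry? The level is ωB97M-V/def2-TZVP//B3LYP-D3(BJ)/def2-SVP in the gas phase, the energies are given in electronic energy and a barrier is counted from the complex of the two partners, unless something else is named. Next comes a 6.2 kcal/mol barrier in electronic energy above the separated molecules at B3LYP-D3(BJ)/def2-SVP in the gas phase. The figure for your question is a 16.9 kcal/mol barrier in electronic energy above the complex of the two partners at ωB97M-V/def2-TZVP//B3LYP-D3(BJ)/def2-SVP in the gas phase; the blind forecast of 20.0 kcal/mol for the barrier in electronic energy above the complex of the two partners at ωB97M-V/def2-TZVP//B3LYP-D3(BJ)/def2-SVP in the gas phase proved 3.1 kcal/mol too high.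

How is the cost shared between the two molecules? The electronic distortion energy of partner A at B3LYP-D3(BJ)/def2-SVP in the gas phase, 11.1 kcal/mol, and that of partner B, 10.6 kcal/mol, are about the same. Against these stands an electronic interaction energy of -15.6 kcal/mol between the two distorted partners at the transition state at B3LYP-D3(BJ)/def2-SVP in the gas phase. Beyond the saddle point lies a reaction energy of -52.8 kcal/mol in electronic energy between the minima at the two ends of the path at ωB97M-V/def2-TZVP//B3LYP-D3(BJ)/def2-SVP in the gas phase.

That leaves the look of the transition state, and for this we need a measure of bonding. Bond orders are Wiberg bond orders in the IAO basis and charges are IAO charges, at B3LYP-D3(BJ)/def2-SVP. The saddle point has C7-C4 with a bond order of 0.29 at the transition state and N2-C6 with a bond order of 0.33. The two bonds of partner A and partner B that carry multiple bonding in the drawing show C7-N9 with a bond order of 1.42 and C4-C6 with a bond order of 2.44. Between the molecules, partner A has given up 0.08 e of charge at the transition state, and partner B has taken up 0.08 e of charge at the transition state. The path has a single stage. C7-C4 and N2-C6 are about equally far along at the transition state, with a synchronicity of 0.99 at the transition state. On average the two forming bonds stand at 29% of their change in bond order at the transition state, and the blind forecast that the transition state would be central does not hold: this is an early transition state.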